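In `COC(=O)C[N+:9](=[CH2:3])[O-:6].FC(F)(F)[CH:2]=[CH2:5]>>COC(=O)C[N:9]1[CH2:3][CH2:5][C@H:2](C(F)(F)F)[O:6]1`, the trifluoromethyl group sits on C2, the inner carbon of the alkene, and C5 is the unsubstituted methylene end of that alkene. On the other side, N9 carries the methylene end C3, the oxygen O6 and a methylene group that leads to the ester group; N9 bears the formal positive charge and O6 the formal negative charge. As drawn, from left to right, this step is a 1,3-dipolar cycloaddition of a nitrone to an alkene. Partner A is `[CH2:3]=[N+:9]([O-:6])CC(=O)OC`, which bears C3, O6 and N9, and partner B is `[CH2:5]=[CH:2]C(F)(F)F`, which bears C2 and C5. Read from the drawing, C3-C5 and O6-C2 are the two bonds that form, and they close a five-membered ring of N9, C3, C5, C2 and O6. C3-N9 drops to a single bond, and so does C5-C2.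

The forecaster reasoned that the trifluoromethyl group would activate the alkene mainly by induction with little conjugation. It expected a barrier above that for a strongly conjugated acceptor and below that for an unactivated alkene. The forecaster mistook C3 for the nucleophilic end of the dipole, which in a nitrone is the oxygen. It reasoned that C5 would carry the larger coefficient of the empty orbital of the alkene. The forecaster argued that the trifluoromethyl group on C2 would retard O6-C2. It concluded that C3-C5 should be shorter than O6-C2 and further along in bond order at the transition state.

Now the transition state itself. The charges are IAO charges and the bond orders are of Wiberg's kind, in the IAO basis, at B3LYP-D3(BJ)/def2-SVP. The optimised structure has a single imaginary frequency of 358i cm-1 and lengths of 2.16 Å for C3-C5 and 2.18 Å for O6-C2 at the transition state. The forecast of 2.20 Å for C3-C5 proved 0.04 Å too long, which counts as a hit. For the carbon-oxygen bond, the forecast of 2.40 Å for O6-C2 proved 0.22 Å too long. The bond orders give a second measure of how far each new bond has come, with a bond order of 0.39 for C3-C5 and a bond order of 0.30 for O6-C2. Measured from end to end of the path, C3-C5 has made 38% of its change in bond order, and O6-C2 has made 30% of its change in bond order. The blind forecast that C3-C5 would be further along than O6-C2 at the transition state has the numbers leaning in its favour: they put C3-C5 ahead, though not by enough on every measure for a firm call. The same structure has a bond order of 1.37 for C3-N9 at the transition state, a bond order of 1.55 for C5-C2 and a bond order of 1.23 for N9-O6. On average the two forming bonds stand at 34% of their change in bond order, and this is an early transition state. The path runs in one stage.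

Energies enter from here on. Unless something else is named, an energy here is an electronic energy at ωB97M-V/def2-TZVP on geometries from B3LYP-D3(BJ)/def2-SVP in the gas phase and a barrier is counted from the separated molecules. Which partner gives electrons? The gap from the HOMO of partner A to the LUMO of partner B at B3LYP-D3(BJ)/def2-SVP, 5.2 eV, is smaller than the gap from the HOMO of partner B to the LUMO of partner A at B3LYP-D3(BJ)/def2-SVP, 7.7 eV. In the charges, partner A has given up 0.06 e of charge at the transition state, and partner B has taken up 0.06 e of charge at the transition state. How high is the climb? The calculation gives a barrier of 8.5 kcal/mol above the separated molecules, in electronic energy at ωB97M-V/def2-TZVP//B3LYP-D3(BJ)/def2-SVP in the gas phase. On the height of the step, the blind forecast of 15.5 kcal/mol for the barrier in electronic energy above the separated molecules at ωB97M-V/def2-TZVP//B3LYP-D3(BJ)/def2-SVP in the gas phase proved 7.0 kcal/mol too high. What does it cost to bend each partner into shape? Here the electronic distortion energy of partner B at B3LYP-D3(BJ)/def2-SVP in the gas phase, 7.7 kcal/mol, is smaller than that of partner A, 12.7 kcal/mol. Against this cost stands an electronic interaction energy of -17.9 kcal/mol between the two distorted partners at the transition state at B3LYP-D3(BJ)/def2-SVP in the gas phase. The step ends at a reaction energy of -39.4 kcal/mol between the separate, relaxed molecules of the two sides, in electronic energy at ωB97M-V/def2-TZVP//B3LYP-D3(BJ)/def2-SVP in the gas phase.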